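`N#CC[C@@H:1]1[CH:6]=[CH:7][C:8]1=O`

The reactant carries a cyanomethyl group on a four-membered ring that also contains a carbonyl group. C1 bears that cyanomethyl group and one hydrogen. Its ring neighbours are C8, the carbonyl carbon, and C6, which shares the ring's double bond with C7. C6 and C7 each carry one hydrogen. The step as drawn is `N#CC[C@@H:1]1[CH:6]=[CH:7][C:8]1=O>>N#CC/[CH:1]=[CH:6]\[CH:7]=[C:8]=O`.

As drawn, from left to right, this step is an electrocyclic ring opening of a cyclobutenone to a vinylketene.

On the right of the arrow, the ring is gone: C8 is bonded to C7 and to its oxygen alone, each by a double bond, and the cyanomethyl group remains on C1. C8-C1 breaks. C8-C7 rises to a double bond, C6-C1 rises to a double bond, and C7-C6 drops to a single bond. The cyano group is drawn alike on both sides. The drawings settle which atoms are linked at each end of the step; they give neither the height of the path nor the position of its transition state. Those belong to the calculation.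

What follows is electronic energy at B3LYP-D3(BJ)/def2-SVP in the gas phase, with each barrier counted from the minimum at the reactant end of the path, wherever nothing else is named. By bond order is meant the Wiberg bond order in the IAO basis. Along the path the bonds change in one stage.

Of the bonds named, C8-C1 is the one drawn as broken, and the path is traced through its length and bond order. What has become of C8-C1 on the climb? In the calculation, 48% of the way along the stretch of the path in which the bonds change, the electronic energy at B3LYP-D3(BJ)/def2-SVP in the gas phase lies 26.7 kcal/mol above the minimum at the reactant end of the path; C8-C1 measures 2.04 Å (bond order 0.53). At what stage does this bond reach the midpoint of its change? C8-C1 reaches half of its change at 52% of the stretch of the path in which the bonds change. Where does the transition state lie? The transition state lies at 59% of that stretch. How is that position to be graded by the bond order of C8-C1? Early or late is judged here by the bond order: the breaking bond has come 59% of its way at the transition state (early under 40%, late over 60%), which makes it central; the place on the way, in per cent of the stretch, is a second measure.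

How high is the barrier of this step? For this step the calculation finds a barrier that comes to 28.2 kcal/mol in electronic energy above the minimum at the reactant end of the path at B3LYP-D3(BJ)/def2-SVP in the gas phase. Beside it stands a barrier that comes to 31.2 kcal/mol in electronic energy above the minimum at the reactant end of the path at ωB97M-V/def2-TZVP//B3LYP-D3(BJ)/def2-SVP in the gas phase.

The descent is read on the same bond, C8-C1. 96% of the way along the stretch of the path in which the bonds change, the electronic energy at B3LYP-D3(BJ)/def2-SVP in the gas phase lies 16.5 kcal/mol above the minimum at the reactant end of the path; C8-C1 measures 2.44 Å (bond order 0.12). From the point at 96% of that stretch the energy has 20.7 kcal/mol yet to fall to the minimum at the product end of the path. The step as a whole has a reaction energy of -4.2 kcal/mol in electronic energy between the minima at the two ends of the path at B3LYP-D3(BJ)/def2-SVP in the gas phase.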